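One bond has to be made in `C(Nc1[nH]ccn1)(=O)[C@H]1CC[C@@]2(CC(C(NC[CH:7]S(=O)(=O)c3c(cc(C)cc3C)C)=O)=NO2)CC1.c1(S([CH:4]=[CH2:8])(=O)=O)ccccc1>>Cc1cc(c(S(=O)([C@@H:7]([CH2:8][CH:4]S(=O)(=O)c2ccccc2)CNC(C2C[C@]3(CC[C@@H](C(Nc4ncc[nH]4)=O)CC3)ON=2)=O)=O)c(C)c1)C`, namely C7-C8, and none has to be broken. Drawn double in the phenyl vinyl sulfone, C8-C4 turns into a single bond in the product. The change drawn is an addition of a carbon radical to an alkene with an acceptor group. In the substrate, C7 is the radical carbon: it carries one hydrogen, a sulfonyl group bonded to a trimethylphenyl ring, and a methylene group that links it to an amide nitrogen. In the phenyl vinyl sulfone, C8 is the unsubstituted methylene end of the alkene, and C4 carries the phenylsulfonyl group and one hydrogen. In the product, C7 is bonded to C8, and C4 is the radical carbon. The spiro ring system and both amide groups of the substrate stand outside the bonds that change. How close are C7 and C8 at the transition state, and how far has C8-C4 stretched there? The calculation places C7-C8 at 2.27 Å at the saddle, beside C7-C8 at 1.55 Å at the path's product end. The alkene bond appears as C8-C4 at 1.32 Å at the path's start, C8-C4 at 1.35 Å in the transition state and C8-C4 at 1.48 Å at the product end. How high is the barrier to this addition, and what energy separates reactants and product? For the energies, values are gas-phase electronic energy, measured from the partners' complex. The neural network potential OrbMol v2 provided structures and energies. This addition has a barrier that comes to 6.3 kcal/mol. Beside it stands a reaction energy of -23.4 kcal/mol between the path's two minima. One conformer and arrangement of the partners was followed, and a lower one may exist. The potential imitates ωB97M-V with def2-TZVPD.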